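Which bonds change in the step `c1ccccc1CN1CCC(CCN(Cc2c3cccnc3c(cc2)O)C[C:8]#[CH:7])CC1.c1c(ccc(c1)F)C[N:3]=[N+:2]=[N-:5]>>c1(C[n:3]2[cH:7][c:8](CN(Cc3c4cccnc4c(O)cc3)CCC3CCN(CC3)Cc3ccccc3)[n:5][n:2]2)ccc(cc1)F`, what does its transition state look like, and how high does it stand?

C7 is the terminal alkyne carbon and carries one hydrogen. C8, its neighbour in the triple bond, carries a methylene group bound to a tertiary amine nitrogen. Beyond that nitrogen lie a hydroxyquinoline and a benzylpiperidine, neither of them bonded to a reacting atom. On the azide, N3 carries the fluorobenzyl group, N2 is the central nitrogen, and N5 is the terminal nitrogen with no substituent. Two bonds form: C7-N3 and C8-N5. As drawn, the step is a cycloaddition of an azide to a terminal alkyne that gives the 1,4-triazole.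

The forecaster had the drawings, the changing bonds, the method and the questions, and no number. The forecaster reasoned that neither partner was activated. It argued that the amine nitrogen was not conjugated with the triple bond and that the para fluorine was too remote to matter. The barrier was expected to be dominated by the cost of bending both the azide and the alkyne. The forecaster reasoned that the partners would lose contact in the reactive arrangement and that this would add to the cost. The forecaster expected the terminal carbon C7 to approach N3 more closely. It thought the substituent on C8 should keep C8-N5 slightly longer.

How high is the step?

Behind the energies and structures stands a neural network potential named OrbMol v2. The potential approximates ωB97M-V with def2-TZVPD. A small network taught on like steps at the potential's target DFT level corrected geometries and energies alike.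

Now the transition state itself. The optimised structure has 2.15 Å for C7-N3 and 2.16 Å for C8-N5 in the transition structure. The guess of 2.15 Å for C7-N3 came out right to the printed digit. On the other forming bond, the forecast of 2.21 Å for C8-N5 turned out 0.05 Å too long.

GFN2-xTB yielded the Wiberg bond orders and the charges. The transition state has C7-N3 with a bond order of 0.25 at the saddle point and C8-N5 with a bond order of 0.26. The alkyne unit there has C7-C8 with a bond order of 2.59. The azide unit has N3-N2 with a bond order of 1.47 and N2-N5 with a bond order of 2.07.

Which partner gives up charge? The substrate has given up electron density at the saddle point, and the fluorobenzyl azide has taken up electron density at the transition state.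

Barriers are counted from the complex of the two partners, as gas-phase electronic energy. The calculation yields a barrier that comes to 23.0 kcal/mol. The blind forecast of 24.0 kcal/mol for the barrier proved 1.0 kcal/mol too high. The triazole product comes with an energy change of -74.7 kcal/mol from the first minimum to the last. One arrangement and conformer of the partners was followed, and a lower one is not ruled out.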